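Question: how high is the barrier of the step `c1cncc(N2[CH2:1][CH:4]=[CH:2][CH2:8]2)c1>>c1cncc(-n2[cH:1][cH:4][cH:2][cH:8]2)c1.[H][H]`, and what does its transition state look like? The forecaster could see the structures, the bonds that change, the level, the medium and what was asked; it could see no number of the calculation. The ring of `[CH:2]1=[CH:4][CH2:1]N(c2cccnc2)[CH2:8]1` has five members, and its nitrogen carries a pyridine ring. C1 and C8 stand on either side of that nitrogen; C1 holds H1 and C8 holds H8, and C4 and C2 share the drawn double bond. As drawn, from left to right, this step is a loss of dihydrogen from a five-membered ring (a 1,4-elimination across the ring). H1-C1 and C8-H8 break, H1-H8 forms, and the products are `c1cncc(-n2cccc2)c1` and `[H][H]`.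

The forecaster reasoned that both hydrogens would have to sit on the same side of the ring, with electrons moving in one cycle. It reasoned that the five-membered ring would hold H1 and H8 apart, and it thought that their travel toward each other would cost energy in the four-centre region. In the forecaster's view the pyridine ring on nitrogen should add slightly to the barrier. Hydrogen would not yet be free at the transition state, so the forecaster expected scant entropic relief there. The forecaster pictured a tight transition state. It expected the two carbon-hydrogen bonds to be clearly stretched there, with H1-H8 already close to its final length. The forecaster reasoned from a downhill outcome and from the need to nearly complete H1-H8 that the transition state would be central.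

Now the height of the climb. Energies are given in free energy (harmonic, 1 M) at ωB97M-V/def2-TZVP//B3LYP-D3(BJ)/def2-SVP in the gas phase and a barrier is counted from the minimum at the reactant end of the path, unless something else is named. For the passage from `C1=CCN(c2cccnc2)C1` to the saddle point, the calculation gives a 50.9 kcal/mol barrier in free energy (harmonic, 1 M) above the minimum at the reactant end of the path at ωB97M-V/def2-TZVP//B3LYP-D3(BJ)/def2-SVP in the gas phase. The blind forecast of 48.0 kcal/mol for the barrier in free energy (harmonic, 1 M) above the minimum at the reactant end of the path at ωB97M-V/def2-TZVP//B3LYP-D3(BJ)/def2-SVP in the gas phase was 2.9 kcal/mol too low.

The saddle point has a single imaginary frequency of 1676i cm-1, and of the stretching of the three forming and breaking bonds in the imaginary mode, H1-H8 makes up 58%. Hydrogen as a product has H1-H8 at 0.76 Å at the product end of the path, and the saddle point has H1-H8 at 1.11 Å at the transition state. The forecast of 0.98 Å for H1-H8 was 0.13 Å too short. Next come the breaking bonds, which begin with H1-C1 at 1.11 Å at the reactant end of the path and C8-H8 at 1.11 Å. The optimised saddle point has H1-C1 at 1.50 Å at the transition state and C8-H8 at 1.49 Å. The forecast of 1.48 Å for C8-H8 was 0.01 Å too short, which counts as a hit.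

By bond order is meant the Wiberg bond order in the IAO basis, by charge the IAO charge, at B3LYP-D3(BJ)/def2-SVP. The reacting hydrogens give an H1-C1 bond order of 0.48 at the transition state, a C8-H8 bond order of 0.49 and an H1-H8 bond order of 0.39. Around the ring stand a C1-C4 bond order of 1.22 and a C2-C8 bond order of 1.22, beside a C4-C2 bond order of 1.66. The two hydrogens begin with a charge of 0.12 e on H1 at the reactant end of the path and a charge of 0.13 e on H8. The saddle point has them with a charge of -0.02 e on H1 at the transition state and a charge of -0.01 e on H8.

The path runs in one stage, and along the path H1-C1 and C8-H8 change together. Along the path H1-C1 and H1-H8 change together. H1-C1 stands at 48% of its change in bond order at the transition state, and C8-H8 stands at 47% of its change in bond order. H1-H8 stands at 40% of its change in bond order. On average the three forming and breaking bonds stand at 45% of their change in bond order, and the structure has a synchronicity of 0.94 at the transition state. As to the position of the saddle point, the blind forecast that the transition state would be central holds: the saddle point is central.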